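On seeing `COC[n:8]1[n:5][c:7](C)[o:3][c:1]1=O>>COC[N-:8][N+:5]#[C:7]C.O=[C:1]=[O:3]`, the forecaster thought first of a ring splitting into two fragments. The step drawn here, read from left to right, is a loss of carbon dioxide from a 1,3,4-oxadiazol-2(3H)-one to a nitrile imine. The reactant holds a five-membered ring. C1 carries the carbonyl oxygen and is joined to O3 and N8; C7 carries a methyl group and is joined to O3 and N5; the methoxymethyl group stands on N8. Two bonds break, C7-O3 and N8-C1. O3 stays on C1, and C1-O3 rises to a double bond, which gives carbon dioxide. The other fragment is an open chain running from C7 through N5 to N8; it has a triple bond between C7 and N5, a positive formal charge on N5 and a negative formal charge on N8.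

The forecaster reasoned that the ring would give up its delocalization. It thought the charge-separated product would lie high in energy and that the step would be endothermic. It also expected carbon dioxide to be an excellent leaving fragment and the methyl and methoxymethyl groups to donate to the emerging centres (probably mistakenly in the case of methoxymethyl, a group that tends to withdraw electrons from the anionic N8), which should keep the cost in bounds. The forecaster judged that these two effects would settle the barrier between them. For the geometry, the forecaster argued that breaking C7-O3 would leave positive charge on C7, where the lone pair of N5 should stabilise it. It reasoned that the carbonyl should stabilise the anionic O3 and that this relief would exceed what stretching N8-C1 could offer. It expected C7-O3 to be the longer of the two bonds at the saddle, with N8-C1 lagging. The forecaster concluded that the transition state should resemble the products and lie late, since the reaction would be uphill and both bonds would have to loosen before the ring could open.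

Turning to the calculation, what follows is electronic energy at PBE0-D3(BJ)/def2-SVP on geometries from B3LYP-D3(BJ)/def2-SVP in the gas phase wherever nothing else is named, with each barrier counted from the minimum at the reactant end of the path. The opening question is what the whole step costs, and the calculation gives a reaction energy of 50.5 kcal/mol in electronic energy between the minima at the two ends of the path at PBE0-D3(BJ)/def2-SVP//B3LYP-D3(BJ)/def2-SVP in the gas phase. How high does the saddle stand? The barrier in electronic energy above the minimum at the reactant end of the path in the gas phase, always with the saddle point and the minima on both sides as optimised at B3LYP-D3(BJ)/def2-SVP, comes to 52.7 kcal/mol at B3LYP-D3(BJ)/def2-SVP, 54.8 kcal/mol at M06-2X/6-311+G(d,p), 57.1 kcal/mol at PBE0-D3(BJ)/def2-TZVP, 57.4 kcal/mol at ωB97M-V/def2-TZVP and 58.3 kcal/mol at PBE0-D3(BJ)/def2-SVP. The blind forecast of 38.0 kcal/mol for the barrier in electronic energy above the minimum at the reactant end of the path at PBE0-D3(BJ)/def2-SVP//B3LYP-D3(BJ)/def2-SVP in the gas phase was 20.3 kcal/mol too low. The medium is the next question. Going from the gas phase to a conductor-like polarizable continuum model of acetonitrile at B3LYP-D3(BJ)/def2-SVP, in electronic energy, lowers the barrier, counted from the reactant at its lowest located minimum, by 5.2 kcal/mol. Going from the gas phase to a conductor-like polarizable continuum model of toluene at B3LYP-D3(BJ)/def2-SVP, in electronic energy, lowers the barrier, counted from the reactant at its lowest located minimum, by 2.7 kcal/mol.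

The geometry starts from the ring of the reactant, which has C7-O3 at 1.37 Å at the reactant end of the path and N8-C1 at 1.38 Å. The optimised saddle point has C7-O3 at 2.45 Å at the transition state; the forecast of 2.05 Å for C7-O3 was 0.40 Å too short. The other breaking bond stands with N8-C1 at 1.67 Å, and the forecast of 1.85 Å for N8-C1 was 0.18 Å too long.

Bond orders give a second measure of the same structure, and by bond order is meant the Wiberg bond order in the IAO basis, by charge the IAO charge, at B3LYP-D3(BJ)/def2-SVP. The saddle point carries a C7-O3 bond order of 0.11 at the transition state and an N8-C1 bond order of 0.62. Beside these stand a C7-N5 bond order of 2.30, a C1-O3 bond order of 1.59 and an N5-N8 bond order of 1.23. The path runs in one stage. C7-O3 has covered 90% of the way to its product bond order at the transition state, and N8-C1 has covered 47% of the way to its product bond order. On average the two breaking bonds stand at 68% of their change in bond order, with a synchronicity of 0.69 at the transition state. Where the saddle stands along the path is the remaining matter: the blind forecast that the transition state would be late holds: this is a late transition state. On the same geometries the more reliable ωB97M-V/def2-TZVP gives this step a reaction energy of +47.8 kcal/mol.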